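`NO[C:6](N)=[O:3].C[CH:9](C)C`

Two groups sit on the carbonyl carbon C6 of `NO[C:6](N)=[O:3]`: an amino group and an aminooxy group, whose oxygen links C6 to a second nitrogen. This molecule is a carbamate with an amino group on its ester oxygen, and its carbonyl oxygen O3 is the other reacting atom it contributes. The second molecule, `C[CH:9](C)C`, is isobutane: its tertiary carbon C9 bears three methyl groups and the hydrogen H9. The reaction as drawn is `NO[C:6](N)=[O:3].C[CH:9](C)C>>C[C:9](C)(C)[C:6](N)(ON)[OH:3]`. The steps of its class are taken from two public data sets and computed anew: those in which the same pattern of bonds between the same elements forms, breaks and changes in order.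

Read from the labels, the step joins the two molecules through C9 and C6 and transfers H9 from carbon to oxygen. Two bonds form, one breaks, and a fourth changes its order. C9-H9 breaks. C9-C6 forms between the tertiary carbon and the carbonyl carbon. H9-O3 forms on the carbonyl oxygen. C6-O3 drops to a single bond. At the saddle point the reacting atoms C9, H9, O3 and C6 form a ring of four atoms. The amino group and the aminooxy group on C6 carry no reacting atom, and they stand on both sides of the arrow as drawn; the same is true of the three methyl groups on C9. The product, `C[C:9](C)(C)[C:6](N)([OH:3])ON`, is a single molecule with a new carbon-carbon bond: C9 now bears its three methyl groups and C6, C6 carries four single bonds, to C9, O3, the amino nitrogen and the aminooxy oxygen, and O3 is the oxygen of a hydroxyl group with the former H9 on it.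

Electronic energies in the gas phase, barriers from the separated molecules; both levels on geometries from B3LYP-D3(BJ)/def2-SVP. This step's barrier is 82.8 kcal/mol at M06-2X/def2-TZVP and 83.5 kcal/mol at ωB97M-V/def2-TZVP: it moves by +0.7 kcal/mol. Its class, 89 steps computed alike, has a median of +0.6 kcal/mol for that change, with eight of ten from -0.9 kcal/mol to +1.2 kcal/mol: this step lies inside that span. Add the class's median to a barrier at M06-2X/def2-TZVP: in eight of ten or more of these steps the sum lay within 1.5 kcal/mol of the barrier at ωB97M-V/def2-TZVP; on a next step of the class allow for as much. On this step itself 82.8 kcal/mol with the median added gives 83.4 kcal/mol, 0.1 kcal/mol from the 83.5 kcal/mol at ωB97M-V/def2-TZVP: within that allowance; with nothing added the two barriers lie 0.7 kcal/mol apart; this step is itself among the 89 steps counted.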